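Groups at the reacting atoms, to start. `CC(=O)N(C)[c:6]1nc[cH:3][n:7][n:5]1` is a six-membered ring with three nitrogens; its C6 carries an amide nitrogen, which also bears a methyl group and an acetyl group, and its C3 carries a hydrogen. `[CH:8]#[C:2]c1ncco1` is an alkyne on an oxazole ring: C2 is bonded to the oxazole carbon between the ring oxygen and the ring nitrogen, and C8 is the terminal alkyne carbon with its hydrogen. The step as drawn: `CC(=O)N(C)[c:6]1nc[cH:3][n:7][n:5]1.c1coc([C:2]#[CH:8])n1>>CC(=O)N(C)[c:6]1nc[cH:3][c:2](-c2ncco2)[cH:8]1.[N:7]#[N:5]`. The step drawn here, read from left to right, is a Diels-Alder reaction of a triazine or pyridazine with an alkyne in which dinitrogen leaves in the same kinetic step. From the saddle point the path followed at this level leads down to the aromatic ring and dinitrogen and passes the bicyclic adduct's geometry without stopping at a minimum. Inside the triazine, C6 has N5 and an unlabelled ring nitrogen as neighbours, C3 has N7 and an unlabelled ring carbon, and N5 is bonded to N7. Two bonds form, C6-C8 and C3-C2. Two bonds break, C6-N5 and N7-C3. N5 and N7 leave as `N#N`, still bonded to each other. The other product is the pyridine `CC(=O)N(C)[c:6]1[cH:8][c:2](-c2ncco2)[cH:3]cn1`, in which the two alkyne carbons are ring neighbours: C8 stands between C6 and C2, and C2 bears the oxazole ring. The barriers told here are electronic energies, all at B3LYP-D3(BJ)/def2-SVP; the zero of every barrier is the separated molecules; the structures are the gas-phase ones throughout, and a solvent model is laid on them in single-point calculations. For this step a barrier of 19.8 kcal/mol in a conductor-like polarizable continuum model of acetonitrile stands beside one of 22.0 kcal/mol in the SMD (solvation model based on density) continuum model of acetonitrile: the change of model shifts the barrier by +2.2 kcal/mol. With 208 steps of this class counted, the shift of the barrier has +0.9 kcal/mol as its median and +0.4 kcal/mol to +1.4 kcal/mol as the span of eight in ten; this step belongs to those counted and lies above that span. Where a further step of this class comes in, the barrier in the SMD model of acetonitrile is estimated as the one in the conductor-like model of acetonitrile plus 0.9 kcal/mol, the margin being 0.5 kcal/mol, the span's greatest distance from the median; the margin is on the shift alone, not on how true either model is; at 0.5 kcal/mol the margin is over half of the median's 0.9 kcal/mol: the rule says which way the barrier shifts rather than how far. This step's barrier by the rule is 19.8 kcal/mol plus 0.9 kcal/mol, which is 20.7 kcal/mol; in the SMD model of acetonitrile the calculation finds 22.0 kcal/mol; the two lie 1.3 kcal/mol apart, outside the margin; with nothing added the gap would be 2.2 kcal/mol.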